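Bonds to track in `Fc1c(F)c(F)c(-[c:5]2nc[cH:8][n:1][n:2]2)c(F)c1F.C1CC1[C:9]#[CH:7]>>Fc1c(F)c(F)c(-[c:5]2nc[cH:8][c:9](C3CC3)[cH:7]2)c(F)c1F.[N:1]#[N:2]`: C5-C7 and C8-C9 are new on the product side, and C5-N2 and N1-C8 are gone. As drawn, from left to right, this step is a Diels-Alder reaction of a triazine or pyridazine with an alkyne in which dinitrogen leaves in the same kinetic step. From the saddle point the path followed at this level leads down to the aromatic ring and dinitrogen and passes the bicyclic adduct's geometry without stopping at a minimum.

Left side: a triazine, a six-membered ring of three nitrogens and three carbons, with a pentafluorophenyl group on one ring carbon. By label, C5 is bonded to N2, N2 to N1 and N1 to C8, and from C8 an unlabelled carbon and an unlabelled nitrogen complete the ring to C5. C5 carries the pentafluorophenyl group and C8 a hydrogen. These two carbons stand opposite each other in the ring, with N2 and N1 on one side between them and the unlabelled pair on the other. The partner is cyclopropylacetylene, a terminal alkyne: C7 carries a hydrogen, C9 the cyclopropyl group, and C7-C9 is drawn as a triple bond.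

Right side: the ring is now a pyridine. The two alkyne carbons stand where N1 and N2 stood, C7 on C5 and C9 on C8, and C7-C9 is a ring bond. The unlabelled nitrogen is the one ring nitrogen of this product. C5, with the pentafluorophenyl group, is bonded to it, and C9, with the cyclopropyl group, stands opposite it. N1 and N2 leave as the second product, dinitrogen, drawn with a triple bond N2-N1.

By reaction energy is meant the difference between the separate, relaxed molecules of the two sides; only the level of the energy changes: the geometries are those of B3LYP-D3(BJ)/def2-SVP; the energies are electronic, in the gas phase. For this step the calculation gives a reaction energy of -101.6 kcal/mol at B3LYP-D3(BJ)/def2-SVP and of -100.8 kcal/mol at B3LYP-D3(BJ)/def2-TZVP; that is a shift of +0.8 kcal/mol. Within the class, over 156 counted steps, the median shift is +1.0 kcal/mol, with eight of ten between 0.0 kcal/mol and +1.7 kcal/mol; this step is among those counted and lies inside that span. Given a further step of the class, the estimate of the reaction energy at B3LYP-D3(BJ)/def2-TZVP is the value at B3LYP-D3(BJ)/def2-SVP plus 1.0 kcal/mol, give or take 1.0 kcal/mol, as far as that span reaches from the median; the margin is on the shift between the two levels alone, not on how accurate either level is. This step by the rule: -101.6 kcal/mol plus 1.0 kcal/mol comes to -100.6 kcal/mol; the calculation at B3LYP-D3(BJ)/def2-TZVP has -100.8 kcal/mol, a gap of 0.2 kcal/mol, inside the margin.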